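A: The forecaster could see the structures, the bonds that change, the level, the medium and what was asked. It could see no number of the calculation.

B: Then show me the step.

A: As drawn: `C=CCN1CCC[C@H]1CNC(=O)c1cc2nn[nH]c2[cH:2][c:9]1[O:8][CH2:4][CH:5]=[CH2:1]>>C=CCN1CCC[C@H]1CNC(=O)C1=Cc2nn[nH]c2[C@H:2]([CH2:1][CH:5]=[CH2:4])[C:9]1=[O:8]`

B: What do the labels tell us?

A: In the reactant, O8 joins the ring carbon C9 to C4, the oxygen-bearing end of the allyl group, and C1 is the far end of that group. In the product, the new bond C1-C2 forms and C4-O8 is lost. O8-C9 becomes double and C9-C2 drops to a single bond. On the allyl side, C5-C4 turns into a double bond and C1-C5 becomes single.

A: The drawing shows the Claisen rearrangement of an allyl aryl ether.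

B: What did the forecaster make of the barrier?

A: The forecaster reasoned that the ring gives up its aromatic character, and that this should push the barrier up. It judged that the substituents should change this only modestly. It mistakenly expected the fused triazole to make C2 less willing to give up aromatic character, when in fact the triazole stays aromatic and makes that loss easier, and it expected the ring nitrogen to make C2 a bit more nucleophilic. The forecaster thought the amide should slightly assist cleavage of the carbon-oxygen bond. It concluded that these effects should roughly cancel.

B: And the transition state?

A: The forecaster pictured a dissociative transition state. It expected the breaking bond to be well stretched and the forming bond to be long. It reasoned that bond making should be less advanced than bond breaking because the forming bond must disrupt the ring.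

B: What stands behind the calculated numbers?

A: Behind the energies and coordinates stands OrbMol v2, which is a neural network potential. Energies are gas-phase electronic energy, counted from the minimum at the start of the path, where nothing else is named. The barrier comes from one starting conformer.

B: How large is the barrier?

A: The climb comes out as a 30.8 kcal/mol barrier. The blind guess of 36.0 kcal/mol for the barrier ended up 5.2 kcal/mol too high.

B: And the two sides against each other?

A: The step carries a reaction energy of -2.5 kcal/mol between the two end minima.

B: Now the carbon-oxygen bond.

A: The breaking bond comes with C4-O8 of length 1.44 Å at the reactant end of the path and C4-O8 at 2.02 Å in the transition state. The guess of 2.15 Å for C4-O8 ended up 0.13 Å too long.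

B: How far have the bonds changed at the transition state?

A: GFN2-xTB yielded the bond orders, of Wiberg's kind. The breaking bond shows a bond order of 0.36 for C4-O8 in the transition state. On the ring side stand a bond order of 1.24 for C9-C2 and a bond order of 1.39 for O8-C9. On the allyl side stand a bond order of 1.44 for C5-C4 and a bond order of 1.50 for C1-C5.

B: And the forming bond?

A: The optimised structures give C1-C2 at 1.56 Å in the path's last minimum. The bond shows a bond order of 0.33 for C1-C2 in the transition structure beside a C1-C2 length of 2.21 Å at the saddle point. The guess of 2.35 Å for C1-C2 lay 0.14 Å too long. The potential was built to copy ωB97M-V/def2-TZVPD. To agree with DFT on like steps, the energy of the saddle point was lowered by three tenths of a kcal/mol.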